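`C[C:8](=O)[NH:6]/[CH:5]=[N:7]\O`

What actually happens to the atoms in this acetyl shift between two nitrogens, and how far is its barrier corrected?

Begin with the ring of reacting atoms: at the saddle point of this step, C5, N6, C8 and N7 form a ring of four atoms, in the reaction `C[C:8](=O)[NH:6]/[CH:5]=[N:7]\O>>[H]/[N:6]=[CH:5]/[N:7](O)[C:8](C)=O`. In this step, as in every member of its class, a carbon-nitrogen bond forms, a carbon-nitrogen bond breaks, a carbon-nitrogen single bond becomes a double bond and a carbon-nitrogen double bond becomes a single bond; the members are steps that start from one molecule, all from a public data set and recomputed here. In the steps of one class the same bonds change and the same ones share an atom; the members have at most 9 non-hydrogen atoms.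

Now look at the reactant. It is an open chain with an acetyl group at one end and a hydroxyl group at the other. C8 is the carbonyl carbon of that acetyl group, and it bears a methyl group and the carbonyl oxygen. C8 is bound to N6, which also bears one hydrogen and is joined to C5 by a single bond. C5 bears one hydrogen and is joined to N7 by a double bond, and N7 bears the hydroxyl group. In this step C8-N7 forms and N6-C8 breaks. N6-C5 rises to a double bond, and C5-N7 drops to a single bond. New in the product are the bond from C8 to N7 and the double bond between N6 and C5: N6 now bears its hydrogen and C5, while N7 bears C5, the hydroxyl group and the acetyl group.

In this class one molecule passes through the saddle point; level, geometries and harmonic frequencies: B3LYP-D3(BJ)/def2-SVP, gas phase; both barriers count from the minimum at the reactant end of the path. The energy that vibrations keep at absolute zero, the zero-point energy, differs between starting point and saddle point: that difference is added to the electronic barrier. This step's barrier is 64.6 kcal/mol in electronic energy and 62.4 kcal/mol with zero-point energy: a correction of -2.2 kcal/mol. -2.2 kcal/mol is the median correction over 76 of the class's steps, and -3.1 kcal/mol to -1.5 kcal/mol holds four in five of them; the step told here lies inside that range. With 2.2 kcal/mol taken off, the electronic barrier met the barrier with zero-point energy within 0.9 kcal/mol in at least four of five counted steps; the same serves for a further step of the class. For this step the median correction gives 62.4 kcal/mol, the computed barrier 62.4 kcal/mol: a gap of 0.0 kcal/mol, inside the margin.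

How often such an estimate holds was counted on some computed cases of the class; for further cases it may hold less often.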